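Start with the bonds that have to be made and broken, and name them by their atom labels as you read this reaction: `Br[C:1]#[N+:4][O-:8].c1coc([CH:6]=[O:2])n1>>Br[C:1]1=[N:4][O:8][C@H:6](c2ncco2)[O:2]1`. The step drawn here, read from left to right, is a 1,3-dipolar cycloaddition of a nitrile oxide to a carbonyl group.

Which bonds are new? Two bonds form, C1-O2 and O8-C6. And which bonds break? None breaks outright: every pair of atoms joined on the left of the arrow is still joined on the right. C1-N4 drops from a triple to a double bond, and O2-C6 drops to a single bond.

Now look at the two molecules. The nitrile oxide is a chain of C1, N4 and O8, with a bromine on C1. As drawn, N4 carries the formal positive charge and O8 the formal negative charge. The other molecule is an aldehyde. What sits at C6? One hydrogen, the double bond to O2 and an oxazole ring, attached through the ring carbon that stands between the ring oxygen and the ring nitrogen. That oxazole ring has five atoms, and none of its bonds is on your list of changes.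

Which atoms meet? C1 of the nitrile oxide meets O2 of the aldehyde, and O8 meets C6. At the saddle point, the reacting atoms C1, N4, O8, C6 and O2 form a ring of five atoms.

What is new in the product? It has a second ring of five atoms, holding two oxygens and one nitrogen, and the formal charges are gone. C1 now bears bromine and O2, while C6 bears its hydrogen, the oxazole ring, O2 and O8, and is drawn with a defined configuration.

On geometries from B3LYP-D3(BJ)/def2-SVP throughout: electronic energies in the gas phase, with barriers from the separated molecules. At B3LYP/def2-SVP this step's barrier is 14.0 kcal/mol, at B3LYP-D3(BJ)/def2-SVP 8.7 kcal/mol: a move by -5.3 kcal/mol. Over 47 steps of the class, computed alike, that change has a median of -5.5 kcal/mol; its middle eight tenths run from -6.6 kcal/mol to -4.8 kcal/mol: this step lies inside that span. For a next step of this class computed alike: add the class's median to the barrier at B3LYP/def2-SVP and allow for 1.1 kcal/mol: in eight of ten or more of these steps the sum lay that near the barrier at B3LYP-D3(BJ)/def2-SVP. For this step the sum is 8.5 kcal/mol and the barrier at B3LYP-D3(BJ)/def2-SVP 8.7 kcal/mol: 0.2 kcal/mol apart, within the allowance; without the median added the miss is 5.3 kcal/mol; this step is itself among the 47 steps counted.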